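The bonds you have to make in `C=[C:6]=[CH:4][CH:2]=[C:7]=O>>C=[C:6]1[CH:2]2[C:7](=O)[CH:4]12` are C2-C6 and C4-C7. This step is classed by the bonds that change in it: two carbon-carbon bonds form and two carbon-carbon double bonds become single bonds; the other members are steps that start from one molecule, taken from a public data set and computed anew, that share this pattern. Of a structure only the changing bonds, and which of them have an atom in common, decide on membership; 9 non-hydrogen atoms is the largest member's size.

What do you have in front of you? One open chain of five carbons, with an allene at one end and a ketene at the other. Read it along the chain: a terminal methylene group is double-bonded to C6, C6 is double-bonded to C4, C4 is singly bonded to C2, C2 is double-bonded to C7, and C7 is double-bonded to oxygen. C4 and C2 each carry one hydrogen; C6 and C7 carry none. Which double bonds give way? C4-C6 drops to a single bond, and C2-C7 drops to a single bond. Look at what each new bond joins: C2-C6 ties C6 to the atom next but one along the chain, and C4-C7 does the same for C7. What do you get? A bicyclic skeleton of four carbons: two three-membered rings, one of C2, C4 and C6, the other of C2, C4 and C7, sharing the C2-C4 bond. C6 bears the exocyclic methylene group, C7 is a ketone carbon, and C2 and C4, each with its hydrogen, are the two bridgehead atoms.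

Geometries from B3LYP-D3(BJ)/def2-SVP; on them electronic energies in the gas phase, barriers from the minimum at the reactant end of the path. +1.1 kcal/mol: by so much this step's barrier moves from M06-2X/def2-TZVP, 50.2 kcal/mol, to ωB97M-V/def2-TZVP, 51.3 kcal/mol. Of its class 53 steps are computed alike: for them that move has a median of -0.8 kcal/mol, and eight of ten lie between -2.1 kcal/mol and +1.3 kcal/mol: this step lies inside that span. The class's median move, -0.8 kcal/mol, is smaller than the allowance, so it is the allowance that counts; take the barrier at M06-2X/def2-TZVP of a next step computed alike and add the median of its class; the barrier at ωB97M-V/def2-TZVP should lie within 2.1 kcal/mol of that: eight of ten or more of the counted steps lay inside. If nothing is added, this step's barrier at M06-2X/def2-TZVP is 1.1 kcal/mol off the one at ωB97M-V/def2-TZVP; once the median is added the distance is 1.9 kcal/mol (the sum: 49.4 kcal/mol): within the allowance; on this step the median added makes the miss larger, not smaller. This step is itself among the 53 steps counted.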